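`C[C@@:6](c1c(F)c(F)c(F)c(F)c1F)([CH2:1][CH:2]=[CH2:4])[CH:3]=[CH2:9]`

Look at C6, class: it carries a methyl group and a pentafluorophenyl group, and its other two bonds go to C1 and C3. C1 is a methylene joined to C2, and C2 has a double bond to the methylene end C4. C3 has a double bond to the methylene end C9. Here is the step as drawn: `C[C@@:6](c1c(F)c(F)c(F)c(F)c1F)([CH2:1][CH:2]=[CH2:4])[CH:3]=[CH2:9]>>C/[C:6](c1c(F)c(F)c(F)c(F)c1F)=[CH:3]\[CH2:9][CH2:4][CH:2]=[CH2:1]`.

The step drawn here, read from left to right, is a Cope rearrangement.

Compare the two sides and you can read off the changes. C4-C9 forms and C1-C6 breaks. C4-C2 and C3-C9 each drop to a single bond, while C2-C1 and C6-C3 each rise to a double bond. The transition state we follow is the boat, with a ring of six reacting atoms.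

What would you expect from these structures? The forecaster expected one cyclic transition state and a path in one stage. The forecaster reasoned that the pentafluorophenyl group on C6 should ease the cleavage of C1-C6 by stabilising a radical or delocalising charge. It thought that the fully substituted C6 should also gain from that lengthening. The forecaster expected the change in C1-C6 to run ahead of the change in C4-C9. The forecaster expected a downhill step because the product would gain an alkene conjugated with the fluorinated ring. It reasoned that this should pull the transition state toward the reactant side. The forecaster concluded that the stretched C1-C6 should offset this and that the transition state would be central. On the barrier, the forecaster reasoned that the boat would cost extra energy over a plain six-carbon diene. It thought that the aryl and methyl groups on C6 would take part of that cost back.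

Now walk the path with me. For all that comes, here the level is B3LYP-D3(BJ)/def2-SVP in the gas phase, energies are told in electronic energy and a barrier is measured from the minimum at the reactant end of the path, save where something else is named. Also, by bond order is meant the Wiberg bond order in the IAO basis.

Keep your eye on C4-C9 and C1-C6: once 3% of the stretch of the path in which the bonds change lies behind, the electronic energy at B3LYP-D3(BJ)/def2-SVP in the gas phase has come to 15.7 kcal/mol above the minimum at the reactant end of the path; C4-C9 measures 2.79 Å (bond order 0.02), C1-C6 measures 1.74 Å (0.86).

Where does the transition state lie? The transition state is reached at 49% of the stretch of the path in which the bonds change.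

Look at C4-C9 and C1-C6 again: once 49% of the stretch of the path in which the bonds change lies behind, the electronic energy at B3LYP-D3(BJ)/def2-SVP in the gas phase has come to 32.2 kcal/mol above the minimum at the reactant end of the path; C4-C9 measures 2.38 Å (bond order 0.30), C1-C6 measures 2.33 Å (0.34).

Which of the two bonds has moved further at that saddle point? At the transition state, C1-C6 is further along than C4-C9.

The blind forecast that the transition state would be central holds: judged by how far the bond changes have come at the transition state, 47% on average (under 40% early, over 60% late), the transition state is central; the per cent of the stretch says where it lies on the way, which is another measure.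

Do C1-C6 and C4-C9 change together, or one after the other? The blind forecast that C1-C6 would change before C4-C9 along the path holds: along the path C4-C9 lags behind C1-C6.

Bond by bond, C1-C6 has made half of its change by 39% of the stretch of the path in which the bonds change, and C4-C9 has made half of its change by 62% of that stretch.

As for the number of stages, the blind forecast that the path would run in one stage holds: the path runs in one stage.

How high is the climb? With the triple-zeta single points, the calculation gives a barrier of 41.6 kcal/mol at ωB97M-V/def2-TZVP//B3LYP-D3(BJ)/def2-SVP in the gas phase, in electronic energy, above the minimum at the reactant end of the path. The path's own figure is a barrier of 32.2 kcal/mol at B3LYP-D3(BJ)/def2-SVP in the gas phase, in electronic energy, above the minimum at the reactant end of the path.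

The blind forecast of 38.0 kcal/mol for the barrier in electronic energy above the minimum at the reactant end of the path at B3LYP-D3(BJ)/def2-SVP in the gas phase was 5.8 kcal/mol too high.

From the point at 49% of the stretch of the path in which the bonds change, the energy has 41.5 kcal/mol yet to fall to the minimum at the product end of the path.

The step comes out with a reaction energy of -9.3 kcal/mol at B3LYP-D3(BJ)/def2-SVP in the gas phase, in electronic energy, between the minima at the two ends of the path.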